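Take the reacting atoms in this step, `C[c:3]1[n:8][n:1][cH:10][n:5][n:11]1.C[Se][CH:4]=[CH2:2]>>C[Se][C@H:4]1[C@@:3]2(C)[N:8]=[N:1][C@H:10]([N:5]=[N:11]2)[CH2:2]1`, and read what sits on each: C3 carries a methyl group, C10 carries a hydrogen, C4 carries a hydrogen and a selenium atom with its own methyl group, and C2 is a methylene end. The step drawn here, read from left to right, is a Diels-Alder reaction of an azine with an alkene.

What is the azine here? It is `C[c:3]1[n:8][n:1][cH:10][n:5][n:11]1`, a six-membered ring of four nitrogens and two carbons, with C3 and C10 opposite each other. You walk round it as C3, N8, N1, C10, N5, N11 and back to C3, so N8 is bonded to N1, and N5 to N11. And the alkene? It is `[CH2:2]=[CH:4][Se]C`, with its double bond between C4 and C2.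

Now, which bonds have to change? Two new bonds form: C3-C4 joins the methyl-bearing ring carbon to the selenium-bearing carbon, and C10-C2 joins the other ring carbon to the methylene end. C4-C2 drops to a single bond. In the ring, C3-N8, C3-N11, N1-C10 and N5-C10 each drop to a single bond, while N8-N1 and N11-N5 each rise to a double bond. Does any bond break? None does: every atom of both molecules is still there in the product.

What do you find new in that product, `C[Se][C@@H:4]1[CH2:2][C@H:10]2[N:5]=[N:11][C@:3]1(C)[N:8]=[N:1]2`? C3 and C10 are now linked by three two-atom bridges, N8-N1, N11-N5 and C4-C2, and the methyl group on C3, the hydrogen on C10 and the selenium group on C4 all stay in place.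

On geometries from B3LYP-D3(BJ)/def2-SVP throughout: electronic energies in the gas phase, with barriers from the separated molecules.

-11.0 kcal/mol: by so much this step's barrier moves from B3LYP/def2-SVP, 19.7 kcal/mol, to B3LYP-D3(BJ)/def2-SVP, 8.7 kcal/mol. For that change the class's median is -10.9 kcal/mol over 221 steps computed alike; eight of ten lie between -12.2 kcal/mol and -9.5 kcal/mol; this step lies inside that span. For a next step of this class computed alike: add the class's median to the barrier at B3LYP/def2-SVP and allow for 1.4 kcal/mol: so near the sum came to the barrier at B3LYP-D3(BJ)/def2-SVP in eight of ten or more of these steps. For this step too the sum came within the allowance: 8.8 kcal/mol, 0.1 kcal/mol from its barrier at B3LYP-D3(BJ)/def2-SVP.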